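What sits on the reacting atoms? In `N#C[C:9]([CH:3]=[CH2:7])=[CH2:4]` a cyano group sits on the inner carbon C9, which also carries the methylene end C4. C3 links C9 to the other methylene end, C7. In `N#C[CH:6]=[CH2:1]` a cyano group sits on C6, and C1 is a methylene end with no substituent. The step as drawn is `N#C[C:9]([CH:3]=[CH2:7])=[CH2:4].N#C[CH:6]=[CH2:1]>>N#C[C:9]1=[CH:3][CH2:7][CH2:1][C@@H:6](C#N)[CH2:4]1`.

What has to change? C7-C1 and C4-C6 form, and a six-membered ring closes. C3-C9 rises to a double bond. C7-C3 drops to a single bond, C9-C4 drops to a single bond, and C1-C6 drops to a single bond. The step drawn here, read from left to right, is a Diels-Alder reaction. At the transition state the reacting atoms form a ring of six, and its shape is endo.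

How high should the climb be? The forecaster reasoned that both partners were electron-poor and the pairing mismatched. It reasoned that the alkene's cyano group should still lower the barrier against an unsubstituted alkene, but that the diene's cyano group would pull the same way. The barrier was expected to lie close to that of a plain diene with the same alkene, slightly raised by the mismatch. The forecaster argued that exchanging two pi bonds for two sigma bonds should be strongly downhill. It expected the cyano group on C9 to stay conjugated and the alkene's cyano group to lose its conjugation; that loss should reduce the exothermicity somewhat from the unsubstituted case.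

Before any number can be judged, its terms must be fixed. Unless something else is named, barriers are counted from the separated molecules and given in electronic energy, in the gas phase, at ωB97M-V/def2-TZVP//B3LYP-D3(BJ)/def2-SVP. The calculation gives a barrier of 20.6 kcal/mol at ωB97M-V/def2-TZVP//B3LYP-D3(BJ)/def2-SVP in the gas phase, in electronic energy, above the separated molecules. The blind forecast of 20.0 kcal/mol for the barrier in electronic energy above the separated molecules at ωB97M-V/def2-TZVP//B3LYP-D3(BJ)/def2-SVP in the gas phase proved 0.6 kcal/mol too low, which counts as a hit.

Is the bare electronic energy the number to trust? Counting zero-point energy brings a barrier of 22.4 kcal/mol at ωB97M-V/def2-TZVP//B3LYP-D3(BJ)/def2-SVP in the gas phase, in electronic energy with zero-point energy, above the separated molecules. The enthalpy version is a barrier of 21.6 kcal/mol at ωB97M-V/def2-TZVP//B3LYP-D3(BJ)/def2-SVP in the gas phase, in enthalpy, above the separated molecules.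

The free energy of activation is the free-energy gap between the transition state and its starting point at a given temperature and standard state. The harmonic treatment yields a barrier of 35.1 kcal/mol at ωB97M-V/def2-TZVP//B3LYP-D3(BJ)/def2-SVP in the gas phase, in free energy (harmonic, 1 atm), above the separated molecules. Treating the low modes differently brings a barrier of 35.6 kcal/mol at ωB97M-V/def2-TZVP//B3LYP-D3(BJ)/def2-SVP in the gas phase, in free energy (low modes after Grimme, 1 atm), above the separated molecules. Does the standard state matter? The harmonic value then becomes a barrier of 33.2 kcal/mol at ωB97M-V/def2-TZVP//B3LYP-D3(BJ)/def2-SVP in the gas phase, in free energy (harmonic, 1 M), above the separated molecules. The low-mode value becomes a barrier of 33.7 kcal/mol at ωB97M-V/def2-TZVP//B3LYP-D3(BJ)/def2-SVP in the gas phase, in free energy (low modes after Grimme, 1 M), above the separated molecules.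

Which zero is the right one? The two partners also form a complex, the minimum at the reactant end of the path. The climb comes out as a barrier of 20.4 kcal/mol at ωB97M-V/def2-TZVP//B3LYP-D3(BJ)/def2-SVP in the gas phase, in electronic energy, above the complex of the two partners. Its free-energy counterpart is a barrier of 25.3 kcal/mol at ωB97M-V/def2-TZVP//B3LYP-D3(BJ)/def2-SVP in the gas phase, in free energy (harmonic, 1 atm), above the complex of the two partners.

Where does the step lead? The step has a reaction energy of -48.8 kcal/mol at ωB97M-V/def2-TZVP//B3LYP-D3(BJ)/def2-SVP in the gas phase, in electronic energy, between the separate, relaxed molecules of the two sides. The path has a reaction energy of -42.9 kcal/mol at ωB97M-V/def2-TZVP//B3LYP-D3(BJ)/def2-SVP in the gas phase, in electronic energy, between the minima at the two ends of the path. The same path shows a reaction energy of -41.5 kcal/mol at B3LYP-D3(BJ)/def2-SVP in the gas phase, in electronic energy, between the minima at the two ends of the path. The blind forecast of -38.0 kcal/mol for the reaction energy in electronic energy between the separate, relaxed molecules of the two sides at ωB97M-V/def2-TZVP//B3LYP-D3(BJ)/def2-SVP in the gas phase proved 10.8 kcal/mol too high.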